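`C[C:4]([O:2][CH2:5][C:8](c1ccccc1)=[CH2:6])=[S:7]`

The bond to be made is S7-C6 and the bond to be broken is O2-C5, so let us write both ends of the change on the board: `C[C:4]([O:2][CH2:5][C:8](c1ccccc1)=[CH2:6])=[S:7]>>C[C:4](=[O:2])[S:7][CH2:6][C:8](c1ccccc1)=[CH2:5]`. On the left, O2 carries C5, C5 is joined to C8, and C8 bears the phenyl ring and a double bond to C6. S7 is double-bonded to C4, which also holds a methyl group. On the way to the right, C4-O2 rises to a double bond, S7-C4 drops to a single bond, C5-C8 rises to a double bond and C8-C6 drops to a single bond. The step drawn here, read from left to right, is a concerted [3,3] rearrangement of an O-allylic thiono compound to the S-allylic thiolo compound.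

The calculation locates the saddle point and the minima on both sides at B3LYP-D3(BJ)/def2-SVP in the gas phase, and every other level here is a single point on those structures. At the saddle point the reacting atoms form a ring of six atoms, in a chair. So we can ask: how high is the barrier for this step, how far does the number differ from level to level, and in which direction does each shift go?

What follows is electronic energy at B3LYP-D3(BJ)/def2-SVP in the gas phase wherever nothing else is named, with each barrier counted from the reactant at its lowest located minimum.

We begin with the same basis set: in electronic energy in the gas phase, the change from B3LYP-D3(BJ)/def2-SVP to B3LYP/def2-SVP//B3LYP-D3(BJ)/def2-SVP raises the barrier, counted from the reactant at its lowest located minimum, by 2.0 kcal/mol. Now we turn to two other basis sets. In electronic energy in the gas phase, the change from B3LYP-D3(BJ)/def2-SVP to B3LYP-D3(BJ)/6-31G(d)//B3LYP-D3(BJ)/def2-SVP lowers the barrier, counted from the reactant at its lowest located minimum, by 1.3 kcal/mol. In electronic energy in the gas phase, the change from B3LYP-D3(BJ)/def2-SVP to B3LYP-D3(BJ)/def2-TZVP//B3LYP-D3(BJ)/def2-SVP lowers the barrier, counted from the reactant at its lowest located minimum, by 1.6 kcal/mol. Two further levels remain for the board. In electronic energy in the gas phase, the change from B3LYP-D3(BJ)/def2-SVP to PBE0-D3(BJ)/def2-SVP//B3LYP-D3(BJ)/def2-SVP raises the barrier, counted from the reactant at its lowest located minimum, by 3.1 kcal/mol. Then we reach the final one: in electronic energy in the gas phase, the change from B3LYP-D3(BJ)/def2-SVP to ωB97X-D/def2-TZVP//B3LYP-D3(BJ)/def2-SVP raises the barrier, counted from the reactant at its lowest located minimum, by 4.7 kcal/mol.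

With the shifts written down, we put up the barriers themselves, in the same order of levels: with the saddle point and the minima on both sides kept as optimised at B3LYP-D3(BJ)/def2-SVP, the barrier in electronic energy above the reactant at its lowest located minimum in the gas phase comes to 29.6 kcal/mol at B3LYP-D3(BJ)/def2-SVP, 31.6 kcal/mol at B3LYP/def2-SVP, 28.3 kcal/mol at B3LYP-D3(BJ)/6-31G(d), 28.0 kcal/mol at B3LYP-D3(BJ)/def2-TZVP, 32.7 kcal/mol at PBE0-D3(BJ)/def2-SVP and 34.3 kcal/mol at ωB97X-D/def2-TZVP.

Now we look at the two ends of the path, the product against the reactant. We write down a reaction energy between the reactant and the product, each at its lowest located minimum, in electronic energy at B3LYP-D3(BJ)/def2-SVP in the gas phase that comes to -12.5 kcal/mol. Beside it goes a reaction energy between the reactant and the product, each at its lowest located minimum, in electronic energy at B3LYP/def2-SVP//B3LYP-D3(BJ)/def2-SVP in the gas phase that comes to -11.5 kcal/mol. Next stands a reaction energy between the reactant and the product, each at its lowest located minimum, in electronic energy at B3LYP-D3(BJ)/6-31G(d)//B3LYP-D3(BJ)/def2-SVP in the gas phase that comes to -12.2 kcal/mol. Then we add a reaction energy between the reactant and the product, each at its lowest located minimum, in electronic energy at B3LYP-D3(BJ)/def2-TZVP//B3LYP-D3(BJ)/def2-SVP in the gas phase that comes to -14.5 kcal/mol. Another line carries a reaction energy between the reactant and the product, each at its lowest located minimum, in electronic energy at PBE0-D3(BJ)/def2-SVP//B3LYP-D3(BJ)/def2-SVP in the gas phase that comes to -12.7 kcal/mol. The board closes with a reaction energy between the reactant and the product, each at its lowest located minimum, in electronic energy at ωB97X-D/def2-TZVP//B3LYP-D3(BJ)/def2-SVP in the gas phase that comes to -14.0 kcal/mol.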